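Question: what happens along the computed path of `COC(=O)C[C:9]#[N+:7][S-:5].CC(=O)[C:4]#[CH:3]>>COC(=O)C[c:9]1[n:7][s:5][c:4](C(C)=O)[cH:3]1`, and where does its transition state lie?

Two bonds have to be made: C9-C3, between the carbon of the nitrile sulfide and the terminal alkyne carbon, and S5-C4, between the sulfur and the internal alkyne carbon. No bond has to be broken. C9-N7 and C3-C4 are both drawn as triple bonds on the left of the arrow, and both stand as ring bonds on the right.

The left partner is a chain: the methyl ester group, a methylene carbon, then C9, N7 and S5 in a row. N7 bears a formal positive charge and S5 a formal negative charge. The right partner has C3 with its hydrogen at one end of the triple bond and C4 with the acetyl group at the other. On the right of the arrow the methylene carbon is still on C9, the acetyl group is still on C4, the hydrogen is still on C3, and N7 and S5 are still bonded to each other. The drawn product has a five-membered ring with one sulfur, one nitrogen and three carbons. Reading round that ring from S5 gives N7, C9, C3 and C4, and then S5 again.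

As drawn, from left to right, this step is a 1,3-dipolar cycloaddition of a nitrile sulfide to an alkyne.

Two conventions apply from here on, one for the bonds and one for the energies. The bond orders are of Wiberg's kind, in the IAO basis and the charges are IAO charges. What follows is electronic energy at B3LYP-D3(BJ)/def2-SVP in the gas phase wherever nothing else is named, with each barrier counted from the complex of the two partners.

C9-C3 and S5-C4 are the two bonds to watch from here on.

Where does the transition state lie? The transition state lies at 18% of the stretch of the path in which the bonds change. Judged by how far the bond changes have come, the transition state is early.

Turning to C9-C3 and S5-C4, at 18% of the stretch of the path in which the bonds change the electronic energy at B3LYP-D3(BJ)/def2-SVP in the gas phase is 11.8 kcal/mol above the complex of the two partners, with C9-C3 at 2.25 Å (bond order 0.24), S5-C4 at 2.91 Å (0.16).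

How high is the barrier of this step? The calculation gives a barrier in electronic energy above the complex of the two partners at B3LYP-D3(BJ)/def2-SVP in the gas phase that comes to 11.8 kcal/mol. Beside it stands a barrier in electronic energy above the complex of the two partners at ωB97M-V/def2-TZVP//B3LYP-D3(BJ)/def2-SVP in the gas phase that comes to 14.9 kcal/mol.

How many stages does the path have? The path has a single stage.

Where on the stretch does each new bond pass the midpoint of its change? C9-C3 reaches half of its change at 37% of the stretch of the path in which the bonds change, and S5-C4 reaches half of its change at 53% of that stretch.

Beyond the transition state, for C9-C3 and S5-C4 again, at 76% of the stretch of the path in which the bonds change the electronic energy at B3LYP-D3(BJ)/def2-SVP in the gas phase is 37.6 kcal/mol below the complex of the two partners, with C9-C3 at 1.49 Å (bond order 1.09), S5-C4 at 2.25 Å (0.83).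

At 76% of that stretch the path is not yet at its end: the energy there lies 39.0 kcal/mol above the minimum at the product end of the path. The step has a -76.6 kcal/mol reaction energy in electronic energy between the minima at the two ends of the path at B3LYP-D3(BJ)/def2-SVP in the gas phase.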